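`CC(C)(C)[C:6](=[CH2:2])[CH-:5][N+:8]#[C:4]C>>CC(C)(C)[C:6]1=[CH:5][N:8]=[C:4](C)[CH2:2]1`

`C[C:4]#[N+:8][CH-:5][C:6](Oc1ccccc1)=[CH2:2]>>C[C:4]1=[N:8][CH:5]=[C:6](Oc2ccccc2)[CH2:2]1`

Each of the two reactions drawn here, read from left to right, is a 1,5-electrocyclisation of a C-vinyl nitrile ylide.

Both reactions use the same five-atom chain. Reading along it, the methylene end C2 is double-bonded to C6, C6 is joined to C5, C5 is joined to N8, and N8 is triple-bonded to C4, which carries a methyl group. As drawn, N8 holds a formal positive charge and C5 a formal negative charge, so each starting material is a neutral molecule with separated charges. The two ends of the chain then join: C4-C2 is the one bond that forms, and no bond breaks. In the drawing, C6-C2 drops to a single bond, C5-C6 rises to a double bond, and C4-N8, triple in the starting material, is double in the product.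

The one difference is the group on C6. The tert-butyl member has a tert-butyl group there, attached through its central carbon; the phenoxy member has a phenoxy group, attached through its oxygen. C6 makes no new bond and has none broken, and it stands next to C2, an end of the new bond.

Each product is a five-membered ring holding one nitrogen atom. The ring runs C4, N8, C5, C6, C2, with the methyl group on C4 and the varied group on C6.

The barriers are told in electronic energy, in the gas phase; each structure is the one optimised at B3LYP-D3(BJ)/def2-SVP, whatever the level of its energy; no lower barrier is named where the two lie within 1.0 kcal/mol; the two barriers have one kind of zero: the reactant at its lowest located minimum.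

At B3LYP/def2-SVP the barrier is 13.8 kcal/mol for the tert-butyl member and 14.9 kcal/mol for the phenoxy member, a gap of 1.1 kcal/mol with the tert-butyl member as the lower.

At B3LYP-D3(BJ)/def2-SVP the calculation gives 12.6 kcal/mol for the tert-butyl member and 13.6 kcal/mol for the phenoxy member; with 1.0 kcal/mol between the two, the barriers are too close to call.

The change from B3LYP/def2-SVP to B3LYP-D3(BJ)/def2-SVP moves the tert-butyl member's barrier by -1.2 kcal/mol and the phenoxy member's by -1.3 kcal/mol; taken as the phenoxy member's barrier less the tert-butyl member's, the gap is +1.1 kcal/mol at B3LYP/def2-SVP and +1.0 kcal/mol at B3LYP-D3(BJ)/def2-SVP, a move of 0.1 kcal/mol.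

For the 112 pairs counted in this class, which 98 reactions make up, the same change of level moves a barrier by 1.1 kcal/mol in the median and a pair's gap by 0.4 kcal/mol, sizes without sign; eight of ten gaps move by 0.8 kcal/mol or less; where the gap is called at B3LYP/def2-SVP, in 61 pairs, the order holds at B3LYP-D3(BJ)/def2-SVP in 47, turns in none and is too close to call in 14; the count holds this pair too.

Where a further pair of the class comes in, the gap at B3LYP-D3(BJ)/def2-SVP is estimated as the gap at B3LYP/def2-SVP, plus or minus 0.8 kcal/mol in eight cases of ten; a barrier by itself moves by 1.1 kcal/mol in the median, at least twice as far as a gap (0.4 kcal/mol); these numbers are on the change of level alone, not on how true either level is.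

With 0.1 kcal/mol, the move of this pair's gap lies within the 0.8 kcal/mol that eight of ten keep; the pair's order, called at B3LYP/def2-SVP, comes too close to call at B3LYP-D3(BJ)/def2-SVP.

How often such an estimate holds was counted on some computed cases of the class; for further cases it may hold less often.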